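In `C[C:6](=[CH2:1])[CH-:3][N+:5]#[C:9]C(F)(F)F>>C[C:6]1=[CH:3][N:5]=[C:9](C(F)(F)F)[CH2:1]1` you have one bond to make, C9-C1, and none to break. As drawn, from left to right, this step is a 1,5-electrocyclisation of a C-vinyl nitrile ylide. What does the reactant look like? Its open chain starts at the methylene end C1, double-bonded to C6, and passes through C3 and N5 to C9. C6 carries a methyl group, C3 carries one hydrogen and the formal negative charge, N5 carries the formal positive charge and stands in a triple bond to C9, and C9 carries the trifluoromethyl group. Where do the two chain ends meet? The new bond C9-C1 closes the chain on itself. What you get is a neutral five-membered ring of four carbons and one nitrogen. C6-C1 drops to a single bond and C3-C6 rises to a double bond. What is left at the nitrogen? N5 now stands in a double bond to C9, which bears the trifluoromethyl group and the ring methylene C1, and both formal charges are gone. Counted from the reactant at its lowest located minimum: electronic energies, gas phase, geometries from B3LYP-D3(BJ)/def2-SVP throughout. The barrier of this step: 15.9 kcal/mol at B3LYP/def2-SVP; 15.0 kcal/mol at B3LYP-D3(BJ)/def2-SVP; the move, -0.9 kcal/mol. Computed alike, 145 steps of its class show a median move of -1.1 kcal/mol; between -2.5 kcal/mol and -0.3 kcal/mol fall eight of ten moves: this step lies inside that span. Here the allowance outweighs the class's median move, -1.1 kcal/mol; for a next step computed alike expect the barrier at B3LYP-D3(BJ)/def2-SVP within 1.4 kcal/mol of its barrier at B3LYP/def2-SVP plus the class's median: the sum lay that near in eight of ten or more of the steps counted. This step's own barriers, 15.9 kcal/mol at B3LYP/def2-SVP and 15.0 kcal/mol at B3LYP-D3(BJ)/def2-SVP, differ by 0.9 kcal/mol; the sum with the median, 14.8 kcal/mol, is 0.2 kcal/mol off, within the allowance. The 145 steps counted include this step.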